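In `CS[CH2:6]/[CH:8]=[CH:2]\[CH:9]=[CH2:5]` the reacting carbon C6 carries the methylthio group and the hydrogen H6, and it is bonded to C8. As drawn, C8 is doubly bonded to C2, C2 is singly bonded to C9, and C9 is doubly bonded to the methylene end C5. The methylthio group on C6 is the one group other than hydrogen on this chain of five carbons, and C5, the carbon that receives H6, bears hydrogens alone.

The reaction moves H6 from C6 to C5. The H6-C5 bond forms and the H6-C6 bond breaks. C6-C8 and C2-C9 rise to double bonds, while C8-C2 and C9-C5 drop to single bonds. All of these changes belong to one reaction step, and both paths carry the same list of them. The EZ-alkenes path is `CS[CH2:6]/[CH:8]=[CH:2]\[CH:9]=[CH2:5]>>CS/[CH:6]=[CH:8]/[CH:2]=[CH:9]\[CH3:5]`, ending at `[CH3:5]/[CH:9]=[CH:2]\[CH:8]=[CH:6]\SC`. The ZZ-alkenes path leaves the same reactant and ends at `[CH3:5]/[CH:9]=[CH:2]\[CH:8]=[CH:6]/SC`. The methylthio group stands trans to C2 across C6-C8 in the product of the EZ-alkenes path and cis to C2 in that of the ZZ-alkenes path. C5 stands cis to C8 across C2-C9 in both products.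

From these structures the forecaster reasoned that the paths would differ only in where the methylthio group stands as the C6-C8 double bond develops. It reasoned that the group would lie outside the cyclic array on the EZ-alkenes path. It reasoned that the group would have to sit inside the array on the ZZ-alkenes path and, mistakenly, that there it would press on the hydrogen on C2, which in fact points outward from the array. The forecaster judged that this inside placement should already be felt at the transition state. The forecaster thought that the product with the group trans to C2 should be the more stable of the two. The forecaster expected that the EZ-alkenes path would have the lower barrier.

What follows is electronic energy at ωB97M-V/def2-TZVP on geometries from B3LYP-D3(BJ)/def2-SVP in the gas phase wherever nothing else is named, with each barrier counted from the reactant at its lowest located minimum. The blind forecast that the EZ-alkenes path would have the lower barrier does not hold: the barrier in electronic energy above the reactant at its lowest located minimum at ωB97M-V/def2-TZVP//B3LYP-D3(BJ)/def2-SVP in the gas phase on the EZ-alkenes path, 38.7 kcal/mol, and that on the ZZ-alkenes path, 39.6 kcal/mol, are about the same.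

The next question is how the two transition states are built. By bond order is meant the Wiberg bond order in the IAO basis, by charge the IAO charge, at B3LYP-D3(BJ)/def2-SVP. Placed on the way from reactant to product, the transition state is central in both paths. For the hydrogen in transit, at the EZ-alkenes transition state, H6-C6 and H6-C5 are about equally far along, and H6-C6 and H6-C5 are about equally far along at the ZZ-alkenes transition state. The two paths are about the same in the mean share of their change in bond order that the two forming and breaking bonds have made, the charge on H6, the charge on C6, the charge on C5 and the synchronicity, all at the transition state.

Back at the energies of the two saddle points, the barrier in electronic energy above the reactant at its lowest located minimum at ωB97M-V/def2-TZVP//B3LYP-D3(BJ)/def2-SVP in the gas phase of the ZZ-alkenes path and that of the EZ-alkenes path lie 0.9 kcal/mol apart, which counts as about the same. The EZ-alkenes path and the ZZ-alkenes path lie too close to name a winner.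

The two products differ at one double bond, and each can be set against the reactant. The reaction energy in electronic energy between the separate, relaxed molecules of the two sides at ωB97M-V/def2-TZVP//B3LYP-D3(BJ)/def2-SVP in the gas phase on the EZ-alkenes path, -1.9 kcal/mol, and that on the ZZ-alkenes path, -1.9 kcal/mol, are about the same.

The optimised geometries carry energies of their own, and there the barrier in electronic energy above the reactant at its lowest located minimum at B3LYP-D3(BJ)/def2-SVP in the gas phase on the EZ-alkenes path, 34.9 kcal/mol, and that on the ZZ-alkenes path, 35.2 kcal/mol, are about the same.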